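A four-membered array, and an alkyl group that has to walk across it: that was what the forecaster thought on seeing the structures. I start there too, with what is drawn.

The reactant is `C[CH2:1][C:3](=O)[C@H:6](C)[CH:9]=O`. It has a ketone carbon C3, an ethyl group attached through C1, a methyl-bearing carbon C6, and an aldehyde carbon C9 on C6. The products are `C[CH:6]=[C:3]=O` and `C[CH2:1][CH:9]=O`. I read the changes off. C1-C3 breaks. C6-C9 breaks. C1-C9 forms. C6-C3 rises to a double bond. The four reacting atoms are C1, C3, C6 and C9, and they close a ring of four atoms at the transition state.

Now the forecast, step by step. The forecaster reasoned that an alkyl shift through such a small cyclic array would find no special stabilisation. It expected the barrier to be very high for that reason. The forecaster thought the substituents would help only a little. It pictured C1 moving as a partly anionic carbon toward C9, and it reasoned that an alkyl group should migrate poorly. The forecaster argued that C9 would have to take on a new substituent while giving one up, so both breaking bonds should be stretched at once. It expected C1-C3 to be the longer of the two, since the migrating carbon would have to bridge two centres. Bond making and bond breaking should both be under way, the forecaster concluded, and the saddle point would then be central.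

I turn to the calculation, geometry before energy. I take the bond on the aldehyde side. In the optimised reactant I find C6-C9 at 1.53 Å at the reactant end of the path. At the saddle point the same bond appears as C6-C9 at 1.75 Å at the transition state. The forecast of 2.10 Å for C6-C9 is 0.35 Å longer than the calculated value.

On to the ethyl side. The starting structure has C1-C3 at 1.51 Å at the reactant end of the path. The saddle point has C1-C3 at 2.22 Å at the transition state. For this distance, the forecast of 2.25 Å for C1-C3 is 0.03 Å longer than the calculated value and counts as a hit.

The new bond is left. The computed saddle point shows C1-C9 at 1.92 Å, and at the far end of the path I find C1-C9 at 1.51 Å at the product end of the path.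

How far has each bond come? I need a convention: bond orders are Wiberg bond orders in the IAO basis and charges are IAO charges, at B3LYP-D3(BJ)/def2-SVP. Then I go bond by bond. C1-C3 has covered 75% of the way to its product bond order at the transition state. C1-C9 has covered 56% of the way to its product bond order. C6-C9 has covered 36% of the way to its product bond order. On average the three forming and breaking bonds stand at 55% of their change in bond order. The fourth bond of the ring is C6-C3 with a bond order of 1.22. The calculation also assigns a synchronicity of 0.82 at the transition state, and along the path the bonds change in one stage. Where does the saddle point sit on the path? The blind forecast that the transition state would be central holds: the saddle point is central.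

Now the energy. I fix the terms once: unless something else is named, an energy here is an electronic energy at M06-2X/def2-TZVP on geometries from B3LYP-D3(BJ)/def2-SVP in the gas phase, and a barrier is counted from the minimum at the reactant end of the path. The two ends of the path are separated by a 24.9 kcal/mol reaction energy in electronic energy between the minima at the two ends of the path at M06-2X/def2-TZVP//B3LYP-D3(BJ)/def2-SVP in the gas phase. How high is the climb? I check the other levels beforehand. One gives a barrier of 85.2 kcal/mol in electronic energy above the minimum at the reactant end of the path at B3LYP-D3(BJ)/def2-SVP in the gas phase. Another gives a barrier of 86.8 kcal/mol in electronic energy above the minimum at the reactant end of the path at ωB97M-V/def2-TZVP//B3LYP-D3(BJ)/def2-SVP in the gas phase. The value I commit to is a barrier of 85.9 kcal/mol in electronic energy above the minimum at the reactant end of the path at M06-2X/def2-TZVP//B3LYP-D3(BJ)/def2-SVP in the gas phase. Against that number, the blind forecast of 63.0 kcal/mol for the barrier in electronic energy above the minimum at the reactant end of the path at M06-2X/def2-TZVP//B3LYP-D3(BJ)/def2-SVP in the gas phase lies 22.9 kcal/mol under the calculated value.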